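The question is which bonds change in the reaction `C[C:7]#[N+:1][O-:5].CC(C)N(C)[C:9]#[N:4]>>CC(C)N(C)[c:9]1[o:5][n:1][c:7](C)[n:4]1`, and what barrier the step carries. On the left, a methyl group sits on C7 of `C[C:7]#[N+:1][O-:5]`, and C7 is joined by a triple bond to N1, which carries a formal positive charge. Next to N1 stands O5, held by a single bond, carrying a formal negative charge and bearing nothing further. The second molecule, `CC(C)N(C)[C:9]#[N:4]`, has C9 joined by a triple bond to N4, and N4 bears no other group. C9 carries an amino nitrogen, and that nitrogen bears a methyl group and an isopropyl group.

As drawn, from left to right, this step is a 1,3-dipolar cycloaddition of a nitrile oxide to a nitrile.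

The reacting ends of the first molecule are C7 and O5, with N1 between them; those of the second are C9 and N4. The labels give the pairing: C7 meets N4, and O5 meets C9. Two bonds form, C7-N4 and O5-C9. The drawn triple bond C7-N1 drops to a double bond, and the drawn triple bond N4-C9 drops to a double bond. Nothing breaks, and the product holds every atom of both reactants. The methyl group on C7 and the amino nitrogen on C9 take part in none of these changes. At the saddle point, the reacting atoms C7, N1, O5, C9 and N4 form a ring of five atoms.

New in the product `C[c:7]1[n:1][o:5][c:9](N(C)C(C)C)[n:4]1` is a five-membered ring of two carbons, two nitrogens and one oxygen, closed by the bonds C7-N4 and O5-C9. C7 now bears the methyl group, N1 and N4; C9 bears the amino nitrogen, O5 and N4; and the formal charges on N1 and O5 are gone.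

B3LYP-D3(BJ)/def2-SVP for energies, geometries and harmonic frequencies alike, ideal gases at 298.15 K and 1 atm each; in this class two molecules meet at the saddle point, and barriers count from the separated molecules. From electronic to Gibbs free energy a barrier adds three changes: zero-point energy, thermal enthalpy, and entropy times minus the temperature. The barrier goes from 8.4 kcal/mol in electronic energy to 20.0 kcal/mol in free energy: by +11.6 kcal/mol. Two molecules become one unit at the saddle point, so free motion turns into vibration: the entropy term alone comes to +11.3 kcal/mol. 56 reactions of the class are counted: their median correction is +12.7 kcal/mol, and four of five run from +11.7 kcal/mol to +13.6 kcal/mol; here it lies under that range. A margin of 1.0 kcal/mol around the electronic barrier plus 12.7 kcal/mol took in at least four in five of these reactions: keep it for a further reaction. For this reaction the sum is 21.1 kcal/mol, the computed barrier 20.0 kcal/mol: a gap of 1.1 kcal/mol, outside the margin.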